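The step `C[C:4]#[N+:1][N-:2][C:8](c1cccc(Cl)c1)=[CH2:9]>>C[C:4]1=[N:1][N:2]=[C:8](c2cccc(Cl)c2)[CH2:9]1` has one bond to make, C4-C9, and no bond to break outright. C4-C9 is the one link between atoms that stand unconnected on the left. The other changes are changes of drawn order. C4-N1, drawn as a triple bond on the left, stands as a double bond on the right. C8-C9 drops to a single bond. N2-C8 rises to a double bond. N2-N1 is drawn single on both sides. The five atoms C4, N1, N2, C8 and C9 form an open chain in the reactant, with C4 and C9 at its two ends. C4 carries a methyl group on both sides of the arrow, C8 carries the chlorophenyl group, and C9 is a methylene end. The reactant bears a formal positive charge on N1 and a formal negative charge on N2, and the product bears no formal charge. The ring closed on the right of the arrow has five members. The step drawn here, read from left to right, is a 1,5-electrocyclisation of an N-vinyl nitrile imine.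

The drawn structures leave open the place of the transition state and its height, and these have to come from the calculation. Here, energies are given in electronic energy at B3LYP-D3(BJ)/def2-SVP in the gas phase, unless something else is named, and a barrier is counted from the minimum at the reactant end of the path. In what follows, charges are IAO charges and bond orders are Wiberg bond orders in the IAO basis. The path runs in one stage.

Along the path the atoms to watch are C4 and C9, the two ends of the chain. Take the distance between them: 24% into the stretch of the path in which the bonds change, the electronic energy at B3LYP-D3(BJ)/def2-SVP in the gas phase stands at 17.0 kcal/mol above the minimum at the reactant end of the path; C4-C9 is 2.45 Å long (bond order 0.27). Where on the way to the C4-C9 bond does the transition state lie? The transition state lies at 29% of the stretch of the path in which the bonds change. How high is the barrier to closing C4-C9? The calculation arrives at a barrier in electronic energy above the minimum at the reactant end of the path at B3LYP-D3(BJ)/def2-SVP in the gas phase that comes to 17.2 kcal/mol. Beside it stands a barrier in electronic energy above the minimum at the reactant end of the path at ωB97M-V/def2-TZVP//B3LYP-D3(BJ)/def2-SVP in the gas phase that comes to 14.3 kcal/mol. Which end of the change in C4-C9, C8-C9 and N2-C8 does the transition state stand nearer? Judged by how far the bond change has come at the transition state, 26% (under 40% early, over 60% late), the transition state is early; the per cent of the stretch says where it lies on the way, which is another measure. Where on the stretch does C4-C9 reach the midpoint of its change? C4-C9 is half changed at 47% of the stretch of the path in which the bonds change.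

Back at C4-C9, 99% into the stretch of the path in which the bonds change, the electronic energy at B3LYP-D3(BJ)/def2-SVP in the gas phase stands at 25.7 kcal/mol below the minimum at the reactant end of the path; C4-C9 is 1.66 Å long (bond order 0.96). At 99% of that stretch the path is not yet at its end: the energy there lies 15.4 kcal/mol above the minimum at the product end of the path. For the whole step, the calculation finds a reaction energy of -41.1 kcal/mol in electronic energy between the minima at the two ends of the path at B3LYP-D3(BJ)/def2-SVP in the gas phase. On the same geometries the more reliable ωB97M-V/def2-TZVP gives this step a reaction energy of -51.4 kcal/mol.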